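Student: When I quote a barrier for this methyl shift, how high is it, and what does each level of theory say?

Tutor: Let us start with the structures as drawn. The reactant is `[O-][C:3](C(O)(O)[NH2+:9][CH3:7])=[O:4]`. The methyl carbon C7 hangs on N9, an ammonium nitrogen with a formal positive charge and two hydrogens. N9 is bonded to a carbon that also carries two hydroxyl groups, and that same carbon is bonded to C3, the carboxylate carbon. C3 bears O4, drawn as the double-bonded oxygen, and a second oxygen with the formal negative charge. Both charges sit in one molecule, separated by the dihydroxy carbon.

The product is `O=[C:3](C(O)(O)[NH2:9])[O:4][CH3:7]`. Here the methyl group is found on O4, N9 is a neutral amino group, and the formal charges are gone. Reading one drawing against the other, C7-O4 forms and C7-N9 breaks. C3-O4 drops to a single bond, while the other oxygen on C3 is now drawn as the carbonyl oxygen. The methyl carbon is handed from nitrogen to oxygen within the same molecule, in the same step.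

The saddle point and the minima on both sides of it were optimised at B3LYP-D3(BJ)/def2-SVP; every other level enters as a single point on those structures. Three things are open. How high is the climb to the saddle point at the level of the geometries? What do the other levels give for it? And what is the energy difference between the ends of the path?

Before any energy, the convention: what follows is electronic energy at B3LYP-D3(BJ)/def2-SVP in the gas phase wherever nothing else is named, with each barrier counted from the minimum at the reactant end of the path.

For the climb itself, keeping the structures of the saddle point and of the minima on both sides as B3LYP-D3(BJ)/def2-SVP gave them, the barrier in electronic energy above the minimum at the reactant end of the path in the gas phase is 55.6 kcal/mol at B3LYP-D3(BJ)/def2-SVP, 55.4 kcal/mol at B3LYP/def2-SVP, 61.5 kcal/mol at M06-2X/def2-TZVP and 58.4 kcal/mol at ωB97M-V/def2-TZVP.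

Now the two ends of the path. At the level of the geometries the methyl ester side comes out with a -1.1 kcal/mol reaction energy in electronic energy between the minima at the two ends of the path at B3LYP-D3(BJ)/def2-SVP in the gas phase. Leaving out the dispersion term yields a -2.1 kcal/mol reaction energy in electronic energy between the minima at the two ends of the path at B3LYP/def2-SVP//B3LYP-D3(BJ)/def2-SVP in the gas phase. The next level in line returns a -2.5 kcal/mol reaction energy in electronic energy between the minima at the two ends of the path at M06-2X/def2-TZVP//B3LYP-D3(BJ)/def2-SVP in the gas phase. The remaining one has a -2.0 kcal/mol reaction energy in electronic energy between the minima at the two ends of the path at ωB97M-V/def2-TZVP//B3LYP-D3(BJ)/def2-SVP in the gas phase.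

What remains is each shift of the barrier against the level of the geometries, taken in the same order. On the dispersion term, at B3LYP-D3(BJ)/def2-SVP, in electronic energy, the D3(BJ) dispersion term moves the barrier, counted from the minimum at the reactant end of the path, by 0.2 kcal/mol, which counts as about the same. Next, set against B3LYP-D3(BJ)/def2-SVP, M06-2X/def2-TZVP//B3LYP-D3(BJ)/def2-SVP raises the barrier, counted from the minimum at the reactant end of the path, by 5.9 kcal/mol, both in electronic energy in the gas phase. Finally, set against B3LYP-D3(BJ)/def2-SVP, ωB97M-V/def2-TZVP//B3LYP-D3(BJ)/def2-SVP raises the barrier, counted from the minimum at the reactant end of the path, by 2.8 kcal/mol, both in electronic energy in the gas phase.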